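Let us put the step on the board and look at it for a while: `[N:2](=[CH:7]\C[C@H]1C(C(=O)C[C@H]2C(C)(CCC[C@@]21C)C)=C)/c1ccc(cc1)F.C1CC[CH:11]=[C:1](C1)[N:5]1[C@@H](CCC1)[C:9](=O)[OH:6]>>C1CC([C@@H]2CC(C([C@H](C[C@H:7]([NH:2]c3ccc(F)cc3)[C@@H:11]3/[C:1](CCCC3)=[N+:5]3\[C@H]([C:9](=O)[O-:6])CCC3)[C@]2(C1)C)=C)=O)(C)C`. The step is an addition of a proline enamine to an imine.

The first thing the forecaster pictured was a single concerted but asynchronous event, with the acid holding the imine in place. It reasoned that the enamine would be strongly electron-rich and that acid activation should lower the cost of attack substantially. The forecaster thought the para-fluorophenyl group would leave N2 moderately basic and would make the imine a reasonably good acceptor once protonated. The forecaster argued that charge separation in the gas phase would work against the attack, and that the carboxylate would have to offset the developing iminium charge at close range. It judged the height of the barrier from these arguments.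

Then came the geometry. The forecaster reasoned that C7-C11 should be fairly advanced at the saddle point, since charge separation would ease only as the proton moved and the iminium developed. The forecaster expected the proton to be well along its transfer, since the developing nitrogen would be much more basic than the imine nitrogen. It expected H6-O6 to be clearly stretched, with the proton shared but leaning towards N2.

Now let us read the drawing itself. Two bonds form, C7-C11 and N2-H6, and one breaks, H6-O6. C1-C11 becomes a single bond and N5-C1 turns into a double bond. C7-N2 becomes a single bond as well. In the product N5 bears a positive charge and O6 a negative one.

Time to turn to the calculation. The origin of energies and structures is a neural network potential named OrbMol v2. Counting starts at the partners' complex, in gas-phase electronic energy.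

How high is the climb? The computation yields a 15.2 kcal/mol barrier. The blind guess of 12.0 kcal/mol for the barrier lay 3.2 kcal/mol too low. Across the step as a whole we have a 0.1 kcal/mol reaction energy, between the path's two minima. The barrier starts from one arrangement and conformer of the partners, and a lower one may exist.

Now we go to the saddle point and take the bonds one at a time. GFN2-xTB supplied the bond orders, of Wiberg's kind. At the carbon-carbon contact we read a bond order of 0.32 for C7-C11 in the transition structure and a C7-C11 distance of 2.26 Å at the saddle. The guess of 2.05 Å for C7-C11 turned out 0.21 Å too short.

Beside that contact, the enamine unit carries a bond order of 1.41 for C1-C11 and a bond order of 1.34 for N5-C1. The imine and the carboxyl group show a bond order of 1.39 for C7-N2 and a bond order of 1.44 for O6-C9.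

That leaves the proton on the board. Its two bonds have a bond order of 0.84 for N2-H6 and a bond order of 0.06 for H6-O6. The reactant shows H6-O6 measuring 0.99 Å at the reactant end of the path. At the transition state we find N2-H6 at 1.04 Å in the transition state and an H6-O6 distance of 1.79 Å at the transition state. The forecast of 1.25 Å for H6-O6 turned out 0.54 Å too short. The potential imitates ωB97M-V in def2-TZVPD. The energy of the saddle point was lowered by three tenths of a kcal/mol, a shift fitted to DFT on steps of this kind. Zero-point energy is not part of the electronic energies, while a hydrogen moves in this step.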